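The ring we want on the board has six atoms at the transition state, and here is the step that closes it: `C/[CH:5]=[CH:7]/[CH:3]=[CH:4]/Cl.Fc1cccc([CH:1]=[O:8])c1>>C[C@@H:5]1[CH:7]=[CH:3][C@H:4](Cl)[C@H:1](c2cccc(F)c2)[O:8]1`. Let us walk round that ring: C4, C3, C7, C5, O8, C1. C4 carries the chlorine and C5 the methyl group. C1 is the carbonyl carbon bearing the fluorophenyl ring, and O8 is its oxygen. Two bonds form, C4-C1 and C5-O8. C3-C7 rises to a double bond. C4-C3 drops to a single bond, C7-C5 drops to a single bond, and C1-O8 drops to a single bond. The step drawn here, read from left to right, is a hetero-Diels-Alder reaction of a diene with a heterodienophile. The saddle point on this path has the endo shape.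

We have one saddle point and several numbers to write beside it. Which of them do we call the barrier? What happens to it as we go from one kind of energy to the next? And from where do we count it?

Let us agree on our footing: what follows is electronic energy at ωB97M-V/def2-TZVP on geometries from B3LYP-D3(BJ)/def2-SVP in the gas phase, with each barrier counted from the separated molecules, wherever nothing else is named. On that footing the calculation gives a 21.3 kcal/mol barrier above the separated molecules, in electronic energy at ωB97M-V/def2-TZVP//B3LYP-D3(BJ)/def2-SVP in the gas phase. Next on the board comes a 23.1 kcal/mol barrier above the separated molecules, in electronic energy with zero-point energy at ωB97M-V/def2-TZVP//B3LYP-D3(BJ)/def2-SVP in the gas phase. Then we write a 22.2 kcal/mol barrier above the separated molecules, in enthalpy at ωB97M-V/def2-TZVP//B3LYP-D3(BJ)/def2-SVP in the gas phase. Moving on to free energy, the computed value is a 37.0 kcal/mol barrier above the separated molecules, in free energy (harmonic, 1 atm) at ωB97M-V/def2-TZVP//B3LYP-D3(BJ)/def2-SVP in the gas phase.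

Now the soft vibrations. The treatment of low modes after Grimme gives each vibration an entropy between that of a harmonic oscillator and that of a free rotor, the softer the vibration the closer to the rotor, while zero-point energy and enthalpy stay harmonic. With that treatment we have a 37.9 kcal/mol barrier above the separated molecules, in free energy (low modes after Grimme, 1 atm) at ωB97M-V/def2-TZVP//B3LYP-D3(BJ)/def2-SVP in the gas phase. The standard state is the next thing we vary, and the board now shows a 35.1 kcal/mol barrier above the separated molecules, in free energy (harmonic, 1 M) at ωB97M-V/def2-TZVP//B3LYP-D3(BJ)/def2-SVP in the gas phase. Its partner entry is a 36.0 kcal/mol barrier above the separated molecules, in free energy (low modes after Grimme, 1 M) at ωB97M-V/def2-TZVP//B3LYP-D3(BJ)/def2-SVP in the gas phase.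

So far our zero has stayed in one place. The two partners also meet in a complex, a minimum at the reactant end of the path. That zero gives a 25.3 kcal/mol barrier above the complex of the two partners, in electronic energy at ωB97M-V/def2-TZVP//B3LYP-D3(BJ)/def2-SVP in the gas phase. From the same minimum we also write a 30.5 kcal/mol barrier above the complex of the two partners, in free energy (harmonic, 1 atm) at ωB97M-V/def2-TZVP//B3LYP-D3(BJ)/def2-SVP in the gas phase. The low-mode treatment there gives a 28.9 kcal/mol barrier above the complex of the two partners, in free energy (low modes after Grimme, 1 atm) at ωB97M-V/def2-TZVP//B3LYP-D3(BJ)/def2-SVP in the gas phase.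

How far apart do the two zeros lie on the geometry level? Counted from the complex of the two partners the barrier in electronic energy at B3LYP-D3(BJ)/def2-SVP in the gas phase is 5.8 kcal/mol higher than counted from the separated molecules. One caution: in a basis of this size each partner borrows the other's basis functions once the two are close, which lowers the complex and the transition state by a few kcal/mol against the separated molecules (basis-set superposition).

Where does the step lead? It ends in the ring `C[C@@H]1C=C[C@H](Cl)[C@H](c2cccc(F)c2)O1`. The step has a reaction energy that comes to -14.3 kcal/mol between the minima at the two ends of the path, in electronic energy at ωB97M-V/def2-TZVP//B3LYP-D3(BJ)/def2-SVP in the gas phase. It also has a reaction energy that comes to -10.0 kcal/mol between the minima at the two ends of the path, in electronic energy at B3LYP-D3(BJ)/def2-SVP in the gas phase.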